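`c1ccc([N+:5](=[CH2:1])[O-:6])cc1.CC[C:8]#[CH:7]>>CC[C:8]1=[CH:7][CH2:1][N:5](c2ccccc2)[O:6]1`

`c1ccc([N+:5](=[CH2:1])[O-:6])cc1.OC[C:8]#[CH:7]>>OC[C:8]1=[CH:7][CH2:1][N:5](c2ccccc2)[O:6]1`

Taken from left to right as drawn, each of the two reactions is a 1,3-dipolar cycloaddition of a nitrone to an alkyne.

One swap separates the two: the methyl end of the ethyl group in the ethyl member is a hydroxyl in the hydroxymethyl member. On the left of each reaction stand two molecules. One is the nitrone, with C1 as a methylene end double-bonded to N5; N5 is positively charged and bears a phenyl ring and O6, which carries the negative charge. The other is the alkyne, with C7 bearing hydrogen. On the right of each stands one molecule, a five-membered ring running O6, N5, C1, C7, C8, with the formal charges gone. For both members the right-hand side has two new bonds: C1-C7 forms and O6-C8 forms. C1-N5 drops to a single bond, and C7-C8, triple on the left, is a double bond on the right; no connection between atoms is gone. The changed group stands directly on C8, an atom whose bonds change: on the left at the alkyne end, on the right on the ring carbon bonded to O6 and C7. Its hydroxyl or methyl end lies two bonds from C8.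

A reaction energy is, for both members, the difference between the separate, relaxed molecules of the two sides, left-hand side subtracted from right-hand side; lower means further towards the negative; at 1.0 kcal/mol or less apart, two reaction energies are too close to call; reactants and products keep the structures optimised at B3LYP-D3(BJ)/def2-SVP, at whichever level their energy is computed; the reaction energies compared are electronic ones, for the gas phase.

For the reaction energy at B3LYP-D3(BJ)/def2-SVP the calculation returns -56.2 kcal/mol for the ethyl member and -57.5 kcal/mol for the hydroxymethyl member: a difference of 1.3 kcal/mol, and the hydroxymethyl member lies lower.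

The ethyl member's reaction energy at B3LYP-D3(BJ)/def2-TZVP amounts to -47.8 kcal/mol, the hydroxymethyl member's to -48.4 kcal/mol: a difference of 0.6 kcal/mol, too close to call.

The difference, the hydroxymethyl member's reaction energy less the ethyl member's, is what a formal exchange would cost or give: the hydroxymethyl member's reaction forwards together with the ethyl member's backwards.

The ethyl member's reaction energy shifts by +8.4 kcal/mol between B3LYP-D3(BJ)/def2-SVP and B3LYP-D3(BJ)/def2-TZVP; the hydroxymethyl member's shifts by +9.1 kcal/mol: the difference goes from -1.3 kcal/mol to -0.6 kcal/mol, a change of 0.7 kcal/mol.

For this class the count runs over 482 pairs, which draw on 461 reactions: the median shift of a reaction energy is 7.5 kcal/mol in size, the median change of a difference 0.6 kcal/mol; eight in ten differences change by 1.1 kcal/mol or less; ranking is possible at B3LYP-D3(BJ)/def2-SVP for 315 pairs: at B3LYP-D3(BJ)/def2-TZVP the ranking comes out the same in 285, opposite in none, too close to call in 30; this pair was itself counted for the class.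

Given a further pair from this class, estimate the difference at B3LYP-D3(BJ)/def2-TZVP by the one at B3LYP-D3(BJ)/def2-SVP; eight times out of ten the two lie within 1.1 kcal/mol; of the 315 ranked pairs the ranking survives in 285; single reaction energies are shifted at least twice as much, 7.5 kcal/mol against 0.6 kcal/mol in the median; the counts compare one setting with the other and give no verdict on either level.

This pair: a change of 0.7 kcal/mol in the difference, within the 1.1 kcal/mol that covers eight pairs in ten; at B3LYP-D3(BJ)/def2-SVP the lower reaction energy belongs to the hydroxymethyl member; at B3LYP-D3(BJ)/def2-TZVP the call is too close.

How often such an estimate holds was counted on some computed cases of the class; for further cases it may hold less often.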